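Two bonds have to be made in `C1CC1/[CH:1]=[CH:7]/[CH:4]=[CH2:9].C[C:3]([N+](=O)[O-])=[CH2:8]>>C[C@:3]1([N+](=O)[O-])[C@@H:1](C2CC2)[CH:7]=[CH:4][CH2:9][CH2:8]1`: C9-C8 and C1-C3. C9-C8 forms between the two methylene ends. C1-C3 forms between the carbon that bears the cyclopropyl ring and the carbon that bears the methyl and nitro groups. Along the chain of the diene `[CH2:9]=[CH:4]/[CH:7]=[CH:1]/C1CC1`, C4-C7 rises to a double bond, C9-C4 drops to a single bond and C7-C1 drops to a single bond. In `[CH2:8]=[C:3](C)[N+](=O)[O-]`, C8-C3 drops to a single bond. The product `C[C@@:3]1([N+](=O)[O-])[CH2:8][CH2:9][CH:4]=[CH:7][C@@H:1]1C1CC1` holds a ring of six carbon atoms, with the double bond now between C4 and C7.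

As drawn, from left to right, this step is a Diels-Alder reaction.

The transition state is endo, and at this saddle point the reacting atoms form a ring of six atoms. The saddle point and the minima on both sides were optimised at B3LYP-D3(BJ)/def2-SVP, and every other level treated here is a single point on those geometries. Two questions are open for this one saddle point. How far does the barrier differ from level to level, and how high is it at each of them?

What follows is electronic energy at B3LYP-D3(BJ)/def2-SVP in the gas phase, with each barrier counted from the separated molecules, wherever nothing else is named.

The dispersion term is the first thing to isolate, since one of the other levels carries the same functional and basis set with that term removed. At B3LYP-D3(BJ)/def2-SVP, in electronic energy, the D3(BJ) dispersion term lowers the barrier, counted from the separated molecules, by 11.8 kcal/mol. The next level keeps the functional with its dispersion term and exchanges the basis set: set against B3LYP-D3(BJ)/def2-SVP, B3LYP-D3(BJ)/6-31G(d)//B3LYP-D3(BJ)/def2-SVP moves the barrier, counted from the separated molecules, by 0.6 kcal/mol: the two values count as about the same; both barriers are in electronic energy in the gas phase. In the remaining level, functional and basis set both change at once, and here set against B3LYP-D3(BJ)/def2-SVP, ωB97X-D/6-311+G(d,p)//B3LYP-D3(BJ)/def2-SVP raises the barrier, counted from the separated molecules, by 5.8 kcal/mol; both barriers are in electronic energy in the gas phase.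

That leaves the barriers themselves. In the calculation, the barrier in electronic energy above the separated molecules in the gas phase, always with the saddle point and the minima on both sides as optimised at B3LYP-D3(BJ)/def2-SVP, comes to 7.9 kcal/mol at B3LYP-D3(BJ)/def2-SVP, 19.7 kcal/mol at B3LYP/def2-SVP, 7.3 kcal/mol at B3LYP-D3(BJ)/6-31G(d) and 13.7 kcal/mol at ωB97X-D/6-311+G(d,p).

The other end of the step can be read in the same order of levels, with the product set against the two reactants. The level of the geometry places the step at a reaction energy that comes to -45.0 kcal/mol between the separate, relaxed molecules of the two sides, in electronic energy at B3LYP-D3(BJ)/def2-SVP in the gas phase. With the dispersion term removed, the step stands at a reaction energy that comes to -32.9 kcal/mol between the separate, relaxed molecules of the two sides, in electronic energy at B3LYP/def2-SVP//B3LYP-D3(BJ)/def2-SVP in the gas phase. The exchanged basis set yields a reaction energy that comes to -44.4 kcal/mol between the separate, relaxed molecules of the two sides, in electronic energy at B3LYP-D3(BJ)/6-31G(d)//B3LYP-D3(BJ)/def2-SVP in the gas phase. The last single point closes the series with a reaction energy that comes to -48.6 kcal/mol between the separate, relaxed molecules of the two sides, in electronic energy at ωB97X-D/6-311+G(d,p)//B3LYP-D3(BJ)/def2-SVP in the gas phase.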